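`Brc1cc[c:2]([N:3]=[N+:8]=[N-:4])[n:6]c1`

One bond to make, N6-N4, and none to break: the ring nitrogen N6 bonds to the terminal azide nitrogen N4, and a new ring closes. In the same step C2-N3 gains double-bond character.

The starting molecule is `[N-]=[N+]=Nc1ccc(Br)cn1`, with labels `Brc1cc[c:2]([N:3]=[N+:8]=[N-:4])[n:6]c1`. It is a pyridine with two substituents, an azide group and a bromine. The azide group hangs on C2 through N3, and its chain runs N3, N8, N4, with the formal plus on N8 and the formal minus on N4. C2 is directly bonded to N6, so the azide group sits right next to the ring nitrogen.

The bromine stands on the ring carbon across from C2. That carbon is separated from N6 by one ring carbon and from C2 by two. The three remaining ring carbons each carry one hydrogen.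

The product is `Brc1ccc2nnnn2c1`, with labels `Brc1cc[c:2]2[n:3][n:8][n:4][n:6]2c1`. It has two fused rings: the original six-membered ring and a new five-membered ring of four nitrogens and one carbon. The new ring runs C2, N3, N8, N4, N6 and back to C2, and the atoms C2 and N6 belong to both rings. All three nitrogens of the old azide chain are now ring atoms, and the formal charges drawn on N8 and N4 are gone. N6 now has three neighbours: C2, N4 and the hydrogen-bearing carbon next to the bromine carbon. The bromine stays on its carbon, on the six-membered ring and outside the new ring. No atom leaves and no hydrogen moves, so reactant and product are isomers.

53 reactions that we have computed ourselves make up a card of this reaction's class: each, as drawn, an azide-tetrazole ring closure, each with a path that joins its two ends; all of them start from a 2-azidopyridine with a group at position 5. At ωB97M-V/def2-TZVP//B3LYP-D3(BJ)/def2-SVP in the gas phase, all energies are electronic; a barrier counts from the minimum at the reactant end of the path. On the card the middle eight tenths of the barriers run from 19.9 kcal/mol to 20.5 kcal/mol, around a median of 20.2 kcal/mol. How far such an estimate carries, the members show: left out in turn and given the median of the others, they are missed by 0.2 kcal/mol on the mean; for 100% of them the estimate lies within two kcal/mol. For this reaction the estimate, the median of the other members, is 20.2 kcal/mol. The calculation gives a barrier of 20.7 kcal/mol. This barrier lies over the upper end of the span in which eight of ten of the card's barriers lie. The estimate missed by 0.5 kcal/mol, too low; that is larger than the card's mean error of 0.2 kcal/mol. At the saddle point, for N6-N4 eight of ten of the card's reactions have 1.97 Å to 1.98 Å, the card estimates 1.98 Å, and the calculation gives 1.96 Å. As judged by how far its bonds have changed, the saddle point is early.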